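Start with what is drawn, as for any pair of building blocks on the shelf. The azide `COC(=O)C[N:4]=[N+:6]=[N-:3]` carries a methylene group on N4, and that methylene leads on to the ester group. N6 stands in the middle of the nitrogen chain, and N3 sits at its bare end with nothing attached. The alkyne `FC(F)(F)C[C:9]#[CH:8]` has two different ends as well: C9 holds a methylene group that ends in the trifluoromethyl group, and C8 holds a hydrogen.

Each end of the azide can meet either end of the alkyne, and that gives two pairings. One, the path of substituted carbon at substituted nitrogen, forms N4-C9 and N3-C8 and leads to `COC(=O)C[n:4]1[n:6][n:3][cH:8][c:9]1CC(F)(F)F`, with the two substituents on neighbouring ring atoms. The other, the path of substituted carbon at terminal nitrogen, forms N4-C8 and N3-C9 and leads to `COC(=O)C[n:4]1[cH:8][c:9](CC(F)(F)F)[n:3][n:6]1`, with C8 standing between the two substituted ring atoms. Each product has a ring of five atoms. Each pairing makes two new bonds, both between a nitrogen and a carbon, and the ester group and the trifluoromethyl group stay as drawn. In both products C8 and C9 are ring atoms, and their triple bond is no longer drawn.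

The new bonds are followed here by their order, and by bond order is meant the Wiberg bond order in the IAO basis, at B3LYP-D3(BJ)/def2-SVP. How far has each new bond come at the transition state? Does one of the pair run ahead of its partner? How high is each barrier, and does the pairing make a difference to it?

Take the substituted nitrogen pairing. At its transition state the reacting atoms form a ring of five atoms. In the calculation, N4-C9 has covered 21% of the way to its product bond order at the transition state of the substituted carbon at substituted nitrogen path, and N3-C8 has covered 23% of the way to its product bond order. Now the other pairing, where N4 meets C8: here N4-C8 has covered 22% of the way to its product bond order at the transition state of the substituted carbon at terminal nitrogen path, and N3-C9 has covered 21% of the way to its product bond order.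

Next come the energies, and both paths start from the same two molecules. The level is ωB97M-V/def2-TZVP//B3LYP-D3(BJ)/def2-SVP in the gas phase, the energies are given in electronic energy and a barrier is counted from the separated molecules, unless something else is named. The calculation finds that the barrier in electronic energy above the separated molecules at ωB97M-V/def2-TZVP//B3LYP-D3(BJ)/def2-SVP in the gas phase on the substituted carbon at terminal nitrogen path, 18.4 kcal/mol, and that on the substituted carbon at substituted nitrogen path, 19.3 kcal/mol, are about the same. Put as a gap, the barrier in electronic energy above the separated molecules at ωB97M-V/def2-TZVP//B3LYP-D3(BJ)/def2-SVP in the gas phase of the substituted carbon at substituted nitrogen path and that of the substituted carbon at terminal nitrogen path lie 0.9 kcal/mol apart, which counts as about the same. Between the two pairings, the substituted carbon at terminal nitrogen path and the substituted carbon at substituted nitrogen path lie too close to name a winner.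

What about the transition states themselves? The two paths are about the same in the mean share of their change in bond order that the two forming bonds have made and the synchronicity, all at the transition state. The difference that remains lies in the atoms that meet: N4 faces C9 on one path and C8 on the other. Which bond has come further within each pair? Here at the transition state of the substituted carbon at substituted nitrogen path, N3-C8 and N4-C9 are about equally far along, and N4-C8 and N3-C9 are about equally far along at the transition state of the substituted carbon at terminal nitrogen path. Where do they stand on the way from the starting molecules to the ring? The transition state is early in both paths.

How do the two products compare with the starting molecules? The reaction energy in electronic energy between the separate, relaxed molecules of the two sides at ωB97M-V/def2-TZVP//B3LYP-D3(BJ)/def2-SVP in the gas phase on the substituted carbon at terminal nitrogen path, -76.8 kcal/mol, and that on the substituted carbon at substituted nitrogen path, -76.5 kcal/mol, are about the same.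

To set beside the barriers above, the calculation also has a barrier on the substituted carbon at substituted nitrogen path of 11.9 kcal/mol in electronic energy above the separated molecules at B3LYP-D3(BJ)/def2-SVP in the gas phase. Next to it stands a barrier on the substituted carbon at terminal nitrogen path of 12.9 kcal/mol in electronic energy above the separated molecules at B3LYP-D3(BJ)/def2-SVP in the gas phase.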